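The forecaster could see the drawn structures, the list of bonds that change, and the name of the method. It could see no energy, no distance and no bond order from the calculation. The starting molecule is `CC(C)N(N)N=O`, with labels `C[CH:4]([N:1](N)[N:2]=O)[CH3:7]`. The products are `C/C=N\N` and `CN=O`.

What must happen can be read from the drawings. The methyl carbon C7 is bonded to C4, C4 is bonded to N1, and N1 is bonded to the nitroso nitrogen N2. C4-C7 breaks. N1-N2 breaks. C7-N2 forms. C4-N1 rises to a double bond. The reacting atoms C7, C4, N1 and N2 form a ring of four atoms at the transition state.

How high would the barrier be? The forecaster reasoned that a migrating methyl group would bridge poorly between its old and its new partner. It expected long partial bonds and a heavy reorganisation of bonds in the same step. The forecaster thought that the new double bond and the loss of a weak nitrogen-nitrogen bond would give the step some driving force. It argued that a strong carbon-carbon bond would still have to be largely broken, and it therefore expected a thermally demanding fragmentation.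

How long would the breaking bonds be? The forecaster expected the carbon-carbon bond to be stretched well beyond an ordinary single bond at the saddle point. The forecaster reasoned that the nitrogen-nitrogen bond would be broken to a lesser relative extent, since it thought that the greater part of that cleavage would come after the methyl migration.

Where on the path would the saddle point lie? The forecaster judged that it would look neither clearly like the reactant nor clearly like the products, and it guessed a central one.

Now the geometry of the optimised structures. The bond to the migrating methyl group starts as C4-C7 measuring 1.53 Å at the reactant end of the path. At the saddle point the calculation finds C4-C7 measuring 2.23 Å at the transition state. For this distance, the forecast of 2.15 Å for C4-C7 came out 0.08 Å too short, which counts as a hit.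

The nitrogen-nitrogen bond is the next question. In the starting minimum the structure has N1-N2 measuring 1.33 Å at the reactant end of the path. The saddle point shows N1-N2 measuring 1.91 Å at the transition state. The forecast of 1.95 Å for N1-N2 came out 0.04 Å too long, which counts as a hit.

The new bond completes the ring. The computed structure has C7-N2 measuring 2.18 Å, and the path closes with C7-N2 measuring 1.47 Å at the product end of the path. The saddle point carries a single imaginary frequency of 506i cm-1, and in that motion C4-C7 makes up 69% of the stretching of the three forming and breaking bonds in the imaginary mode.

How high is the climb? A convention comes ahead of the energy: the level is ωB97M-V/def2-TZVP//B3LYP-D3(BJ)/def2-SVP in the gas phase and the energies are given in electronic energy, unless something else is named; a barrier is counted from the minimum at the reactant end of the path. From the starting minimum to the saddle point the calculation gives a barrier in electronic energy above the minimum at the reactant end of the path at ωB97M-V/def2-TZVP//B3LYP-D3(BJ)/def2-SVP in the gas phase that comes to 81.5 kcal/mol. On the height of this climb, the blind forecast of 55.0 kcal/mol for the barrier in electronic energy above the minimum at the reactant end of the path at ωB97M-V/def2-TZVP//B3LYP-D3(BJ)/def2-SVP in the gas phase came out 26.5 kcal/mol too low. The fragmentation as a whole comes with a 20.7 kcal/mol reaction energy in electronic energy between the minima at the two ends of the path at ωB97M-V/def2-TZVP//B3LYP-D3(BJ)/def2-SVP in the gas phase.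

How far have the bonds come at the saddle point? A word on the measures: the bond orders are of Wiberg's kind, in the IAO basis and the charges are IAO charges, at B3LYP-D3(BJ)/def2-SVP. For the two breaking bonds, C4-C7 has covered 63% of the way to its product bond order at the transition state, and N1-N2 has covered 65% of the way to its product bond order. For the forming bond, C7-N2 has covered 38% of the way to its product bond order. By these bond orders, the guess that the greater part of the nitrogen-nitrogen cleavage would come after the methyl migration does not hold. The bond between C4 and N1 appears as C4-N1 with a bond order of 1.34. Over the whole set, on average the three forming and breaking bonds stand at 55% of their change in bond order. As to the place of the saddle point on the path, the blind forecast that the transition state would be central holds: this is a central transition state.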